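`CC(=O)c1ccc([C:4](=O)[O:2]/[CH:3]=[N:7]/C)cc1>>CC(=O)c1ccc([C:4](=O)[N:7](C)[CH:3]=[O:2])cc1`

`C/[N:7]=[CH:3]/[O:2][CH:4]=O>>C[N:7]([CH:3]=[O:2])[CH:4]=O`

The two reactions shown share their class: either one, taken from left to right as drawn, is a Mumm rearrangement.

The single change between the two reactions is the group on C4: the 4-acetylphenyl member carries a 4-acetylphenyl group there, and the hydrogen member carries a hydrogen atom. Each left-hand side is one molecule. In it, C4 is a carbonyl carbon joined through O2 to C3, and C3 has a double bond to N7, the nitrogen that bears the methyl group. Each right-hand side is also one molecule, in which N7 is bonded to three carbons: that of the methyl group, C3 and C4. C3 and C4 are now both carbonyl carbons, with O2 as the carbonyl oxygen of C3.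

For both members, the right-hand side has the new bond N7-C4, and O2-C4 is gone. C3-O2 rises to a double bond. C3-N7 drops to a single bond.

C4 is thus an atom whose bonds change, and the varied group sits directly on it, on the left-hand side and on the right-hand side alike. In the hydrogen member, that group is the hydrogen atom on C4. In the 4-acetylphenyl member, a ring carbon is bonded to C4, and the acetyl group stands on the opposite ring carbon, with the ring between it and C4.

A reaction energy is, for both members, the difference between the reactant and the product, each at its lowest located minimum, left-hand side subtracted from right-hand side; the level B3LYP-D3(BJ)/def2-SVP and electronic energy are common to the four reaction energies; a difference of 1.0 kcal/mol or less is too close to call; above that, the lower reaction energy is the more negative or less positive one; the same structures, those optimised in the gas phase, are used in both media.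

The reaction energies in the gas phase are -19.4 kcal/mol (the 4-acetylphenyl member) and -23.0 kcal/mol (the hydrogen member): a difference of 3.6 kcal/mol, and the hydrogen member lies lower.

In a conductor-like polarizable continuum model of toluene the 4-acetylphenyl member shows a reaction energy of -20.1 kcal/mol, the hydrogen member one of -24.0 kcal/mol; the two differ by 3.9 kcal/mol, with the hydrogen member the lower.

The difference, the hydrogen member's reaction energy less the 4-acetylphenyl member's, is itself a reaction energy: that of a formal exchange, the hydrogen member's reaction run forwards and the 4-acetylphenyl member's run backwards.

As the medium changes, the 4-acetylphenyl member's reaction energy shifts by -0.7 kcal/mol, the hydrogen member's by -1.0 kcal/mol; that takes the difference from -3.6 kcal/mol to -3.9 kcal/mol: a change of 0.3 kcal/mol.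

The count for this class covers 141 pairs built from 117 reactions: a reaction energy shifts by 0.5 kcal/mol in the median, a difference by 0.3 kcal/mol (sizes only); eight in ten differences change by 0.6 kcal/mol at most; for the 100 pairs that can be ranked in the gas phase, the ranking in the conductor-like model of toluene is the same in 97, reversed in none and too close to call in 3; this pair is one of the pairs counted for the class.

On a further pair from this class, estimate the difference in the conductor-like model of toluene by the one in the gas phase; eight times out of ten the two lie within 0.6 kcal/mol; the lower member stays the lower in 97 of 100 pairs that can be ranked; single reaction energies are shifted more, but less than twice as much: 0.5 kcal/mol against 0.3 kcal/mol in the median; what is measured is the change of medium, not the error of the continuum model.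

In this pair the difference changes by 0.3 kcal/mol, within the rule's 0.6 kcal/mol; the hydrogen member stays the lower member, in the gas phase and in the conductor-like model of toluene.

How often such an estimate holds was counted on some computed cases of the class; for further cases it may hold less often.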